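In `c1cc([C:9](=[O:4])[SiH3:5])ccn1>>c1cc([C:9][O:4][SiH3:5])ccn1`, you have to make the bond Si5-O4 and break the bond Si5-C9. As drawn, from left to right, this step is a 1,2-shift of silicon from carbon to oxygen in an acylsilane.

What do you have on the left? Look at C9. As drawn, it has three neighbours: O4, joined to it by a double bond; Si5; and one carbon of a pyridine ring. Which ring carbon is that? It is the one straight across the ring from the nitrogen. Count round the ring and you find six atoms, five carbons and one nitrogen, and that nitrogen carries no substituent. What does Si5 carry? Three hydrogens, and its bond to C9 is its fourth bond. And O4? It is bonded to C9 and to nothing else. You will find no formal charge anywhere in the drawing, on either side.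

Now, what changes at these three atoms? The bond Si5-C9 breaks, the bond Si5-O4 forms, and C9-O4 drops to a single bond. That makes one bond formed and one bond broken, and Si5 is an end of each. Its three hydrogens stay on it. Does anything change in the pyridine ring? As drawn, none of its bonds does, and the bond that joins it to C9 stays in place too.

On the right you have a silyl ether oxygen and a carbene: O4 now bears Si5 and C9, and C9 has just two neighbours, O4 and the ring carbon.

Gas phase, electronic energies, barriers from the reactant at its lowest located minimum; the geometries come from B3LYP-D3(BJ)/def2-SVP. The barrier of this step: 29.9 kcal/mol at M06-2X/def2-TZVP; 29.8 kcal/mol at ωB97M-V/def2-TZVP; the move, -0.1 kcal/mol. Eight of ten of the 77 steps of its class computed alike show a move between -0.4 kcal/mol and 0.0 kcal/mol, with a median of -0.2 kcal/mol: this step lies inside that span. Between M06-2X/def2-TZVP and ωB97M-V/def2-TZVP the class's median move is small, -0.2 kcal/mol: on a next step of this class computed alike it is the allowance that counts: 0.2 kcal/mol around the barrier at M06-2X/def2-TZVP with the median added, as in eight of ten or more of these steps. For this step the sum is 29.7 kcal/mol and the barrier at ωB97M-V/def2-TZVP 29.8 kcal/mol: 0.1 kcal/mol apart, within the allowance; with nothing added the two barriers lie 0.1 kcal/mol apart; this step is one of the 77 steps counted.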